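Let us put `C[C@@H:5]1C[N:1](O)[CH2:7][O:9]1` on the board and read what is drawn. It is a five-membered ring. N1 carries a hydroxyl group and is joined to C7, a methylene carbon that sits between N1 and the ring oxygen O9. O9 is joined on its other side to C5, the stereocentre that bears the methyl group. One further methylene carbon links C5 back to N1. The products are `[O:9]=[CH2:7]` and `C[C@@H:5]1C[N:1]1O`, so the ring gives up C7 and O9 as formaldehyde, and what remains is a three-membered ring that keeps the hydroxyl group on its nitrogen. In terms of bonds: C5-N1 forms, C5-O9 breaks, C7-N1 breaks, and C7-O9 rises to a double bond. The reacting atoms N1, C5, O9 and C7 make up a ring of four atoms at the saddle point.

What would one expect from the drawing alone? The forecaster reasoned that breaking C7-N1 at the outset would leave a poor pairing of charges. It thought that the lone pair of N1 would instead displace O9 at C5 from the back (a mistake, since the ring holds N1 on the same side as O9 and the drawn product shows retention at C5), and that the released oxygen would then push N1 off C7. The forecaster concluded that C5-N1 would change before C7-N1. It pictured a charge-separated region between the two events, so the path should run in two stages. The forecaster argued that building a small ring while trading two single bonds for one pi bond should cost energy, and that the transition state would therefore be late. It expected charge separation without a surrounding medium to make the barrier large.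

Now we walk the path, and we need two conventions on the board. For the energies, barriers are counted from the minimum at the reactant end of the path; unless something else is named they are given in electronic energy, in the gas phase, at B3LYP-D3(BJ)/def2-SVP. For the bonds, the charges are IAO charges and the bond orders are of Wiberg's kind, in the IAO basis.

We stop on the way up and look at the three bonds around C5 and N1: at 26% of the stretch of the path in which the bonds change the electronic energy at B3LYP-D3(BJ)/def2-SVP in the gas phase is 72.0 kcal/mol above the minimum at the reactant end of the path, with C5-N1 at 2.12 Å (bond order 0.22), C5-O9 at 2.22 Å (0.50), C7-N1 at 1.48 Å (0.91). Where is the top? In the calculation the transition state comes at 39% of the stretch of the path in which the bonds change, and the climb to it comes out as a barrier of 77.5 kcal/mol in electronic energy above the minimum at the reactant end of the path at B3LYP-D3(BJ)/def2-SVP in the gas phase. A single-point energy on the same geometry yields a barrier of 84.3 kcal/mol in electronic energy above the minimum at the reactant end of the path at ωB97M-V/def2-TZVP//B3LYP-D3(BJ)/def2-SVP in the gas phase. On the height, the blind forecast of 50.0 kcal/mol for the barrier in electronic energy above the minimum at the reactant end of the path at B3LYP-D3(BJ)/def2-SVP in the gas phase was 27.5 kcal/mol too low. The blind forecast that the transition state would be late does not hold: judged by how far the bond changes have come, the transition state is central.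

Beyond the top, the bond to watch is the one that still ties formaldehyde to the nitrogen. Our second stop lies on the product side: at 75% of the stretch of the path in which the bonds change the electronic energy at B3LYP-D3(BJ)/def2-SVP in the gas phase is 46.8 kcal/mol above the minimum at the reactant end of the path, with C5-N1 at 1.47 Å (bond order 0.92), C5-O9 at 2.69 Å (0.02), C7-N1 at 1.82 Å (0.45).

Do the two breaking bonds go as a pair? Here along the path C7-N1 lags behind C5-O9. As for the profile as a whole, the blind forecast that the path would run in two stages does not hold: the path runs in one stage. That leaves the new bond and the bond from nitrogen to the methylene carbon: the forecast that C5-N1 would change before C7-N1 along the path has the numbers leaning in its favour: they put C5-N1 ahead, though not by enough on every measure for a firm call.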